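`C[C:8](C)=[N+:3]=[N-:6].C/[CH:5]=[CH:9]/C1OCCO1`

Two methyl groups sit on C8, the carbon end of the diazo unit. That carbon runs on through N3 to N6, with a positive formal charge on N3 and a negative one on N6. The alkene partner has a hydrogen on each of its two double-bond carbons. Beside that hydrogen, C5 carries a methyl group and C9 carries a dioxolane ring, attached through the carbon that lies between the ring's two oxygen atoms. As drawn, the reaction is `C[C:8](C)=[N+:3]=[N-:6].C/[CH:5]=[CH:9]/C1OCCO1>>C[C:8]1(C)[N:3]=[N:6][C@@H:9](C2OCCO2)[C@@H:5]1C`.

As drawn, from left to right, this step is a 1,3-dipolar cycloaddition of a diazo compound to an alkene.

The structures name the bonds in play. C8-C5 and N6-C9 are the two bonds that form. C8-N3 drops to a single bond, and C5-C9 drops to a single bond. Seen from the alkene, the methyl-bearing carbon C5 is joined to the dimethyl carbon C8, and the ring-bearing carbon C9 is joined to N6. The product as drawn holds a new five-membered ring, with a nitrogen-nitrogen double bond in it and no formal charges left. Its members are C8, N3, N6, C9 and C5. The two methyl groups stay on C8, the single methyl group stays on C5 and the dioxolane ring stays on C9.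

Following these changes along the path takes two conventions. Unless something else is named, an energy here is an electronic energy at B3LYP-D3(BJ)/def2-SVP in the gas phase and a barrier is counted from the complex of the two partners. By bond order is meant the Wiberg bond order in the IAO basis.

What do the distances C8-C5 and N6-C9 measure on the way up? In the calculation, once 25% of the stretch of the path in which the bonds change lies behind, the electronic energy at B3LYP-D3(BJ)/def2-SVP in the gas phase has come to 12.5 kcal/mol above the complex of the two partners; C8-C5 measures 2.45 Å (bond order 0.18), N6-C9 measures 2.41 Å (0.15).

Where, along that stretch, does the transition state lie? The calculation finds that the transition state lies at 38% of the stretch of the path in which the bonds change.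

How far have the bond changes come at that point? Judged by how far the bond changes have come at the transition state, 31% on average (under 40% early, over 60% late), the transition state is early; the per cent of the stretch says where it lies on the way, which is another measure.

How high is that transition state? For this height the calculation gives a barrier of 14.3 kcal/mol at B3LYP-D3(BJ)/def2-SVP in the gas phase, in electronic energy, above the complex of the two partners, and beside it stands a barrier of 15.9 kcal/mol at ωB97M-V/def2-TZVP//B3LYP-D3(BJ)/def2-SVP in the gas phase, in electronic energy, above the complex of the two partners.

The path has a single stage. What do C8-C5 and N6-C9 measure beyond the transition state? On the computed path, once 74% of the stretch of the path in which the bonds change lies behind, the electronic energy at B3LYP-D3(BJ)/def2-SVP in the gas phase has come to 2.7 kcal/mol below the complex of the two partners; C8-C5 measures 1.84 Å (bond order 0.81), N6-C9 measures 1.92 Å (0.70).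

At 74% of that stretch the path is not yet at its end: the energy there lies 28.2 kcal/mol above the minimum at the product end of the path. The reaction comes with a reaction energy of -30.9 kcal/mol at B3LYP-D3(BJ)/def2-SVP in the gas phase, in electronic energy, between the minima at the two ends of the path. This step's reaction energy is better taken from ωB97M-V/def2-TZVP, which on the same geometries gives -39.4 kcal/mol.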